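`O=[C:2]1[CH2:5][C@@H:4](c2ccoc2)[O:7]1`

Two bonds have to break in this step: C5-C2 and C4-O7. No new bond joins two atoms that were apart. Instead, C5-C4 rises to a double bond, and O7-C2 rises to a double bond. The reactant `O=[C:2]1[CH2:5][C@@H:4](c2ccoc2)[O:7]1` is a four-membered lactone that carries a furan ring. C4 bears that furan ring. C2 keeps its carbonyl oxygen and leaves with O7 as carbon dioxide, `O=C=O`, while C4 and C5 stay joined in the alkene `C=Cc1ccoc1`.

The saddle point between these structures and the minima on both sides were optimised at B3LYP-D3(BJ)/def2-SVP. Every other level here is a single point on those geometries. What does each of these other levels do to the barrier of this one saddle point? How high does the barrier stand at each level? And what becomes of the reaction energy?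

What follows is electronic energy at B3LYP-D3(BJ)/def2-SVP in the gas phase wherever nothing else is named, with each barrier counted from the reactant at its lowest located minimum. Start with the shifts, taking first the level whose name differs from the geometry's own by one term. In the calculation, going from B3LYP-D3(BJ)/def2-SVP to B3LYP/def2-SVP//B3LYP-D3(BJ)/def2-SVP, in electronic energy in the gas phase, moves the barrier, counted from the reactant at its lowest located minimum, by 0.6 kcal/mol, which counts as about the same. The remaining level carries another functional and another basis set. For this saddle point, going from B3LYP-D3(BJ)/def2-SVP to M06-2X/6-31G(d)//B3LYP-D3(BJ)/def2-SVP, in electronic energy in the gas phase, raises the barrier, counted from the reactant at its lowest located minimum, by 10.3 kcal/mol.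

Now the barriers themselves, in the same order of levels, beginning from the geometry's own. As computed for this decarboxylation, with the saddle point and the minima on both sides kept as optimised at B3LYP-D3(BJ)/def2-SVP, the barrier in electronic energy above the reactant at its lowest located minimum in the gas phase comes to 30.0 kcal/mol at B3LYP-D3(BJ)/def2-SVP, 30.6 kcal/mol at B3LYP/def2-SVP and 40.3 kcal/mol at M06-2X/6-31G(d).

That leaves the step as a whole, from the lactone to carbon dioxide and the alkene. At the geometry's own level, the calculation gives a reaction energy of -12.4 kcal/mol in electronic energy between the separate, relaxed molecules of the two sides at B3LYP-D3(BJ)/def2-SVP in the gas phase. The single point in the same order of levels brings a reaction energy of -15.7 kcal/mol in electronic energy between the separate, relaxed molecules of the two sides at B3LYP/def2-SVP//B3LYP-D3(BJ)/def2-SVP in the gas phase. The remaining level assigns the step a reaction energy of -6.2 kcal/mol in electronic energy between the separate, relaxed molecules of the two sides at M06-2X/6-31G(d)//B3LYP-D3(BJ)/def2-SVP in the gas phase.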